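I start at the reactant end, with every bond still as drawn. The molecule is `C[c:13]1[cH:4][cH:1][cH:5][c:12]([O:6][CH2:10][CH:2]=[CH2:8])[cH:11]1`. I walk around it. O6 sits on ring carbon C12. O6 also holds the methylene C10. C10 is bonded to C2, and C2 is double-bonded to the terminal C8. On the ring, C11 is the neighbour of C12, and its other neighbour is C13, the carbon with the methyl group.

Now the other end, `C[C:13]1=[CH:4][CH:1]=[CH:5][C:12](=[O:6])[C@H:11]1[CH2:8][CH:2]=[CH2:10]`. I compare the two drawings bond by bond. C11-C8 forms. O6-C10 breaks. C12-O6 rises to a double bond, so a ketone appears. C10-C2 rises to a double bond. C2-C8 drops to a single bond. The allyl group has turned end for end: it was attached through C10, it is now attached through C8. C11 now carries four substituents and is a stereocentre. Inside the ring the double bonds are now drawn at C4-C13 and C5-C1.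

I count the reacting atoms: O6, C10, C2, C8, C11, C12. Six atoms, so the transition state is a ring of six, and the calculation finds it as a chair.

My questions are these. Do the breaking and the forming bond change together, or one after the other? Where on the path is the top? How high is it?

I need conventions. On bonds, the charges are IAO charges and the bond orders are of Wiberg's kind, in the IAO basis. On energies, unless something else is named, an energy here is an electronic energy at B3LYP-D3(BJ)/def2-SVP in the gas phase, and a barrier is counted from the minimum at the reactant end of the path.

I take the sequence of the two bonds as my opening question. The calculation gives that along the path O6-C10 changes before C11-C8.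

Now I walk along the path. I stop in the middle region and look at the two ends of the allyl group, C10 facing O6 and C8 facing C11. The calculation finds that 49% into the stretch of the path in which the bonds change, the electronic energy at B3LYP-D3(BJ)/def2-SVP in the gas phase stands at 32.8 kcal/mol above the minimum at the reactant end of the path; C11-C8 is 2.24 Å long (bond order 0.32), O6-C10 is 2.06 Å long (0.36).

Where is the top? According to the calculation, the transition state lies at 53% of the stretch of the path in which the bonds change.

How high is it? The path's own level gives a barrier of 32.9 kcal/mol in electronic energy above the minimum at the reactant end of the path at B3LYP-D3(BJ)/def2-SVP in the gas phase. A single point on the same geometry gives a barrier of 38.7 kcal/mol in electronic energy above the minimum at the reactant end of the path at ωB97M-V/def2-TZVP//B3LYP-D3(BJ)/def2-SVP in the gas phase.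

I go on toward the product end. I keep my eyes on the same two contacts, the oxygen with its old methylene partner and the ring carbon with its new one. I also want the energy there. The calculation finds that 73% into the stretch of the path in which the bonds change, the electronic energy at B3LYP-D3(BJ)/def2-SVP in the gas phase stands at 29.0 kcal/mol above the minimum at the reactant end of the path; C11-C8 is 1.97 Å long (bond order 0.63), O6-C10 is 2.29 Å long (0.13).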